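`C/[N+:1]([O-:9])=[CH:7]/c1ccc(Cl)cc1.CC(=O)[C:5]#[CH:4]`

Let us start with the bonds. C7-C5 forms and O9-C4 forms; these are the two new bonds, and they join `C/[N+:1]([O-:9])=[CH:7]/c1ccc(Cl)cc1` to `CC(=O)[C:5]#[CH:4]`. In the first molecule N1 carries a formal positive charge, O9 a formal negative one, and C7 bears the chlorophenyl group. In the second molecule C5 bears the acetyl group and C4 is the terminal carbon with its hydrogen. C7-N1 drops to a single bond. The triple bond C5-C4 is drawn as a double bond in the product. What we draw at the end is `CC(=O)[C:5]1=[CH:4][O:9][N:1](C)[C@@H:7]1c1ccc(Cl)cc1`, with O9 bonded to C4 and C7 bonded to C5.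

At the saddle point the reacting atoms C7, N1, O9, C4 and C5 form a ring of five atoms. We have the saddle point and the minima on both sides of it optimised at B3LYP-D3(BJ)/def2-SVP, and every other level on our board is a single point on those structures.

Now the questions. How high is the barrier at the level of the geometries? What does each of the other levels give for it? And by how much does each differ from the starting level?

Here we need a convention for the energies: barriers are counted from the separated molecules; unless something else is named they are given in electronic energy, in the gas phase, at B3LYP-D3(BJ)/def2-SVP.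

We write the barriers in one line, one functional after another, and there with the saddle point and the minima on both sides kept as optimised at B3LYP-D3(BJ)/def2-SVP, the barrier in electronic energy above the separated molecules in the gas phase comes to 4.2 kcal/mol at B3LYP-D3(BJ)/def2-SVP, 8.6 kcal/mol at B3LYP-D3(BJ)/def2-TZVP, 2.6 kcal/mol at PBE0-D3(BJ)/def2-SVP and 10.7 kcal/mol at ωB97X-D/def2-TZVP.

The reaction energies get their own corner. At the level of the geometries the calculation gives a reaction energy of -52.8 kcal/mol in electronic energy between the separate, relaxed molecules of the two sides at B3LYP-D3(BJ)/def2-SVP in the gas phase. Beside it we write a reaction energy of -45.2 kcal/mol in electronic energy between the separate, relaxed molecules of the two sides at B3LYP-D3(BJ)/def2-TZVP//B3LYP-D3(BJ)/def2-SVP in the gas phase. Then comes a reaction energy of -60.3 kcal/mol in electronic energy between the separate, relaxed molecules of the two sides at PBE0-D3(BJ)/def2-SVP//B3LYP-D3(BJ)/def2-SVP in the gas phase. The fourth entry is a reaction energy of -51.7 kcal/mol in electronic energy between the separate, relaxed molecules of the two sides at ωB97X-D/def2-TZVP//B3LYP-D3(BJ)/def2-SVP in the gas phase.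

Now the shifts of the barrier, in the same order of levels. In electronic energy in the gas phase, the change from B3LYP-D3(BJ)/def2-SVP to B3LYP-D3(BJ)/def2-TZVP//B3LYP-D3(BJ)/def2-SVP raises the barrier, counted from the separated molecules, by 4.5 kcal/mol. In electronic energy in the gas phase, the change from B3LYP-D3(BJ)/def2-SVP to PBE0-D3(BJ)/def2-SVP//B3LYP-D3(BJ)/def2-SVP lowers the barrier, counted from the separated molecules, by 1.6 kcal/mol. In electronic energy in the gas phase, the change from B3LYP-D3(BJ)/def2-SVP to ωB97X-D/def2-TZVP//B3LYP-D3(BJ)/def2-SVP raises the barrier, counted from the separated molecules, by 6.5 kcal/mol.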